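`O=[S@@:7]1[CH2:9][CH:6]=[CH:4][C@H:5](C(F)(F)F)[O:8]1`

How high is the barrier for this ring to lose sulfur dioxide, and which number should I quote?

Let us read the drawing first. The trifluoromethyl group sits on C5, the ring carbon bonded to O8. At the other end, C9 is a methylene end bonded to S7, and S7 also carries an oxygen outside the ring. The ring has six atoms: S7, C9, C6, C4, C5 and O8. The reaction is `O=[S@@:7]1[CH2:9][CH:6]=[CH:4][C@H:5](C(F)(F)F)[O:8]1>>O=[S:7]=[O:8].FC(F)(F)/[CH:5]=[CH:4]\[CH:6]=[CH2:9]`.

The step drawn here, read from left to right, is a retro-hetero-Diels-Alder loss of sulfur dioxide from a sultine to a diene.

The bonds C9-S7 and C5-O8 break. C9-C6 and C4-C5 each rise to a double bond, C6-C4 drops to a single bond, and O8-S7 rises to a double bond.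

What should a forecaster looking only at these structures say? The forecaster judged both breaking bonds to be weak. It reasoned that the new sulfur-oxygen double bond and the conjugated diene would drive the step, and that the loss of two sigma bonds would oppose it. The forecaster expected a mildly uphill reaction because two sigma bonds would be traded for one pi bond, conjugation and a very stable small molecule. The forecaster argued that the trifluoromethyl group would weaken C5-O8 by polarising it, which is probably mistaken, since such a group pulls against the bond's polarity and tends to strengthen the bond. It also thought that C5 would be reluctant to carry a partial positive charge as that bond stretched. That reluctance would partly offset the supposed weakening.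

Before any energy, we need one convention: unless something else is named, an energy here is an electronic energy at ωB97M-V/def2-TZVP on geometries from B3LYP-D3(BJ)/def2-SVP in the gas phase, and a barrier is counted from the minimum at the reactant end of the path.

For your first number, the calculation finds a barrier in electronic energy above the minimum at the reactant end of the path at ωB97M-V/def2-TZVP//B3LYP-D3(BJ)/def2-SVP in the gas phase that comes to 32.4 kcal/mol.

The blind forecast of 21.0 kcal/mol for the barrier in electronic energy above the minimum at the reactant end of the path at ωB97M-V/def2-TZVP//B3LYP-D3(BJ)/def2-SVP in the gas phase came out 11.4 kcal/mol too low.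

This saddle point carries other numbers too, depending on the kind of energy you choose. Include zero-point energy and you have a barrier in electronic energy with zero-point energy above the minimum at the reactant end of the path at ωB97M-V/def2-TZVP//B3LYP-D3(BJ)/def2-SVP in the gas phase that comes to 30.7 kcal/mol.

The enthalpy of activation is the enthalpy difference between the saddle point and the reactant, with zero-point and thermal energy counted in at both ends. Enthalpy brings us to a barrier in enthalpy above the minimum at the reactant end of the path at ωB97M-V/def2-TZVP//B3LYP-D3(BJ)/def2-SVP in the gas phase that comes to 30.9 kcal/mol.

Harmonic free energy comes next, with a barrier in free energy (harmonic, 1 atm) above the minimum at the reactant end of the path at ωB97M-V/def2-TZVP//B3LYP-D3(BJ)/def2-SVP in the gas phase that comes to 30.6 kcal/mol.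

Low modes after Grimme bring a barrier in free energy (low modes after Grimme, 1 atm) above the minimum at the reactant end of the path at ωB97M-V/def2-TZVP//B3LYP-D3(BJ)/def2-SVP in the gas phase that comes to 30.5 kcal/mol.

The standard state is the remaining choice, and it gives a barrier in free energy (harmonic, 1 M) above the minimum at the reactant end of the path at ωB97M-V/def2-TZVP//B3LYP-D3(BJ)/def2-SVP in the gas phase that comes to 30.6 kcal/mol, and with the Grimme treatment a barrier in free energy (low modes after Grimme, 1 M) above the minimum at the reactant end of the path at ωB97M-V/def2-TZVP//B3LYP-D3(BJ)/def2-SVP in the gas phase that comes to 30.5 kcal/mol.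

Now to where the step leads. The geometry method gives a 9.0 kcal/mol reaction energy in electronic energy between the minima at the two ends of the path at B3LYP-D3(BJ)/def2-SVP in the gas phase.

The home method gives a 5.6 kcal/mol reaction energy in electronic energy between the minima at the two ends of the path at ωB97M-V/def2-TZVP//B3LYP-D3(BJ)/def2-SVP in the gas phase.

The blind forecast of 6.0 kcal/mol for the reaction energy in electronic energy between the minima at the two ends of the path at ωB97M-V/def2-TZVP//B3LYP-D3(BJ)/def2-SVP in the gas phase came out 0.4 kcal/mol too high, which counts as a hit.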